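Which groups sit at the reacting atoms of `C[CH2:9][C:4]1([N+:8](=[O:5])[O-:2])CCCCC1>>C[CH:9]=[C:4]1CCCCC1.[N:8](=[O:5])[OH:2]`? The step drawn here, read from left to right, is a five-centre loss of nitrous acid from a nitroalkane. Start with the left side, a saturated six-membered carbon ring in which one ring carbon, C4, carries a nitro group and an ethyl group. C4 has no hydrogen of its own. The nitro group is bound through N8, which bears a formal positive charge, a double bond to O5 and a single bond to O2, and O2 bears the formal negative charge. Next to C4 stands C9, the methylene carbon of the ethyl group, with a methyl group and two hydrogens, one of them H9. Which bonds change? H9-C9 breaks and H9-O2 forms. C4-N8 breaks, and C9-C4 rises to a double bond. What stands on the right? Two molecules: in the alkene, C9 now bears the methyl group and one hydrogen, outside the ring; in nitrous acid, O2 bears the former H9 and the formal charges are gone.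

The two barriers are taken from the reactant at its lowest located minimum; one level serves throughout, B3LYP-D3(BJ)/def2-SVP in the gas phase, for geometries and harmonic frequencies too; in this class one molecule passes through the saddle point. To the electronic barrier is added the change in zero-point energy, the energy that a molecule's vibrations keep even at absolute zero. A correction of -5.3 kcal/mol leads from this step's barrier of 41.7 kcal/mol in electronic energy to 36.4 kcal/mol with zero-point energy. Four in five corrections among 94 counted steps of this class fall between -5.5 kcal/mol and -4.9 kcal/mol; the median is -5.3 kcal/mol; the step told here lies inside that range. Once 5.3 kcal/mol was taken off, the electronic barrier came within the margin, 0.4 kcal/mol, of the barrier with zero-point energy in at least four of five counted steps; estimate a further step likewise. Here: 41.7 kcal/mol less 5.3 kcal/mol leaves 36.4 kcal/mol, against 36.4 kcal/mol computed: 0.0 kcal/mol apart, inside the margin.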